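Let us begin with what the forecaster could see, and what not. It had the two drawn molecules, the list of bonds that change, the method and the medium. It had no number from any calculation. To fix the names, partner A is `NC[CH:1]=[O:4]`, which bears C1 and O4, and partner B is `[CH2:2]=[CH:3][N:9]=C`, which bears C2, C3, H2 and N9.

From the drawings alone we can follow the bookkeeping. C1-N9 forms and O4-H2 forms. C2-H2 breaks and C3-N9 breaks. The two carbons C2 and C3 leave as `[CH:2]#[CH:3]`, and what remains is `C=[N:9][CH:1]([OH:4])CN`, with a hydroxyl group and the imine nitrogen on the same carbon. The reacting atoms C1, N9, C3, C2, H2 and O4 close a ring of six at the transition state.

Now the reasoning that went up on the board before any number. The forecaster reasoned that a vinylic bond from carbon to hydrogen is strong and poorly polarised, so that moving H2 onto a weakly basic carbonyl oxygen should be demanding. It reasoned that cutting the link between C3 and N9 would give up the delocalisation of the conjugated chain. The forecaster judged the two-carbon fragment to be rich in energy, so the step should cost energy overall. The saddle point was therefore expected to look like the products, with the breaking bond to nitrogen stretched and the new bond from oxygen to hydrogen already fairly short. The forecaster thought that neither the aminomethyl group nor the terminal methylene group would give much help, so that the climb should be that of a demanding fragmentation without any polar support.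

We turn to the calculation, geometry to start with. In the optimised saddle point we find C3-N9 at 1.92 Å at the transition state, against C3-N9 at 1.40 Å at the reactant end of the path. The blind forecast of 2.05 Å for C3-N9 at the transition state was 0.13 Å too long, which counts as a hit. The hydrogen in flight is the next thing to look at. The same structure has O4-H2 at 1.00 Å, and we can set that beside O4-H2 at 0.97 Å at the product end of the path. On this distance, the blind forecast of 1.25 Å for O4-H2 at the transition state was 0.25 Å too long.

How far have the bonds come? A word on definitions: bond orders are Wiberg bond orders in the IAO basis and charges are IAO charges, at B3LYP-D3(BJ)/def2-SVP. By that count, C1-N9 stands at 96% of its change in bond order at the transition state, and C3-N9 stands at 62% of its change in bond order. For the hydrogen transfer, C2-H2 and O4-H2 are about equally far along at the transition state. Over the whole ring, on average the four forming and breaking bonds stand at 83% of their change in bond order at the transition state. As for the place of the saddle point on the path, the blind forecast that the transition state would be late holds: the transition state is late.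

That leaves the height. Our convention: energies are given in electronic energy at M06-2X/def2-TZVP//B3LYP-D3(BJ)/def2-SVP in the gas phase, unless something else is named, and a barrier is counted from the complex of the two partners. The two ends of the path are separated by a reaction energy of 22.4 kcal/mol in electronic energy between the minima at the two ends of the path at M06-2X/def2-TZVP//B3LYP-D3(BJ)/def2-SVP in the gas phase. The climb itself comes out as a barrier of 56.0 kcal/mol in electronic energy above the complex of the two partners at M06-2X/def2-TZVP//B3LYP-D3(BJ)/def2-SVP in the gas phase. The blind forecast of 55.0 kcal/mol for the barrier in electronic energy above the complex of the two partners at M06-2X/def2-TZVP//B3LYP-D3(BJ)/def2-SVP in the gas phase was 1.0 kcal/mol too low, which counts as a hit.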